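`O=[C:8]1[O:3][CH2:9][C@@H:1]1Cl`

Notes to self, reading off the drawing. Chlorine and one hydrogen sit on C1, the carbonyl carbon C8 is its neighbour on one side and the methylene carbon C9 on the other, all in `O=[C:8]1[O:3][CH2:9][C@@H:1]1Cl>>O=[C:8]=[O:3].Cl[CH:1]=[CH2:9]`.

As drawn, from left to right, this step is a loss of carbon dioxide from a beta-lactone ([2+2] cycloreversion to an alkene).

The reactant is one neutral molecule with a four-membered ring, running C8, O3, C9, C1 and back to C8. C8 carries the exocyclic carbonyl oxygen, which has no label, and it is also bonded to the ring oxygen O3, so the ring holds a cyclic ester group. O3 stands between C8 and C9, which links the carbonyl carbon to the methylene carbon through oxygen. Beyond its two ring bonds, C9 carries hydrogens alone. C1 has four different neighbours and is the one stereocentre drawn.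

Two bonds break, and they lie on opposite edges of the ring, sharing no atom: C1-C8 breaks, and C9-O3 breaks. That cuts the ring into two pieces of two ring atoms each, C1 with C9 and C8 with O3. No bond to hydrogen changes, and no formal charge appears on either side of the arrow. The bonds within each piece are the ones that change order. C1-C9 rises to a double bond, giving chloroethene `[CH2:9]=[CH:1]Cl`, with chlorine and one hydrogen on C1 and two hydrogens on C9; C1 is no stereocentre there. O3-C8 rises to a double bond, giving carbon dioxide `O=[C:8]=[O:3]`, where C8 bears two double bonds to oxygen.

Both barriers count from the reactant at its lowest located minimum, at B3LYP-D3(BJ)/def2-SVP, with geometries and harmonic frequencies of that level, as an ideal gas at 298.15 K and 1 atm; in this class one molecule passes through the saddle point.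

From electronic to Gibbs free energy a barrier adds three changes: zero-point energy, thermal enthalpy, and entropy times minus the temperature.

The barrier goes from 41.3 kcal/mol in electronic energy to 37.9 kcal/mol in free energy: by -3.4 kcal/mol.

One molecule keeps its translation and nearly all its rotation: the entropy term alone comes to -0.8 kcal/mol.

170 reactions counted for the class: a median correction of -2.9 kcal/mol, four in five between -3.4 kcal/mol and -2.3 kcal/mol; here it lies at the lower end of that range.

Among these reactions a correction of -2.9 kcal/mol brought the electronic barrier to the one in free energy, within a margin of 0.6 kcal/mol, in at least four cases in five.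

41.3 kcal/mol less 2.9 kcal/mol leaves 38.4 kcal/mol; computed: 37.9 kcal/mol; the gap, 0.5 kcal/mol, lies inside the margin.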